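The case can be read, up to a point, from the drawing: `[CH2:6]=[S+:4][O-:7].C/[CH:3]=[CH:5]\c1cccnc1>>C[C@H:3]1[CH2:6][S:4][O:7][C@H:5]1c1cccnc1`. In `[CH2:6]=[S+:4][O-:7]` the carbon C6 is a methylene end, doubly bonded to S4, and S4 bears the formal positive charge. S4 also carries O7, which bears the formal negative charge. S4 thus stands in the middle of a three-atom unit, with carbon at one terminus and oxygen at the other. This unit carries no substituent beyond the two hydrogens on C6. In the alkene `C/[CH:3]=[CH:5]\c1cccnc1` the double bond joins C3 and C5. C3 bears a methyl group, and C5 bears a pyridine ring, attached through a ring carbon that is separated from the nitrogen by one further ring carbon.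

The step drawn here, read from left to right, is a 1,3-dipolar cycloaddition of a sulfine (a thiocarbonyl oxide) to an alkene.

Two bonds form as drawn, C6-C3 and O7-C5. C6-S4 drops to a single bond, and so does C3-C5. The product `C[C@H:3]1[CH2:6][S:4][O:7][C@H:5]1c1cccnc1` holds a five-membered ring of one sulfur, one oxygen and three carbons, in which the methyl-bearing C3 is bonded to C6 and the pyridine-bearing C5 to O7. The drawing alone leaves open how high the climb is, where the transition state lies and in what sequence the two new bonds arise.

Two conventions apply from here on. Unless something else is named, an energy here is an electronic energy at B3LYP-D3(BJ)/def2-SVP in the gas phase, and a barrier is counted from the complex of the two partners. The transition state computed for this step is the exo one; the endo one lies lower in energy. For the bonds, the bond orders are of Wiberg's kind, in the IAO basis.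

The pairs of atoms to watch are C6 with C3 and O7 with C5. In the calculation, at 3% of the stretch of the path in which the bonds change the electronic energy at B3LYP-D3(BJ)/def2-SVP in the gas phase is 10.7 kcal/mol above the complex of the two partners, with C6-C3 at 2.65 Å (bond order 0.07), O7-C5 at 2.64 Å (0.05).

Where along the path does the transition state lie? The transition state comes at 34% of the stretch of the path in which the bonds change, and judged by how far the bond changes have come, the transition state is early.

How high does it stand? The calculation gives a barrier of 18.5 kcal/mol in electronic energy above the complex of the two partners at B3LYP-D3(BJ)/def2-SVP in the gas phase. Beside it stands a barrier of 27.7 kcal/mol in electronic energy above the complex of the two partners at ωB97M-V/def2-TZVP//B3LYP-D3(BJ)/def2-SVP in the gas phase.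

Which of the two new bonds has come further at the transition state? At the transition state, C6-C3 is further along than O7-C5. Here, at 34% of the stretch of the path in which the bonds change the electronic energy at B3LYP-D3(BJ)/def2-SVP in the gas phase is 18.5 kcal/mol above the complex of the two partners, with C6-C3 at 2.12 Å (bond order 0.43), O7-C5 at 2.42 Å (0.23).

Do the two bonds change in unison, or one after the other? Along the path O7-C5 lags behind C6-C3. C6-C3 reaches half of its change at 38% of the stretch of the path in which the bonds change, and O7-C5 reaches half of its change at 62% of that stretch. The path has a single stage.

Beyond the transition state the atoms to look at are again C6, C3, O7 and C5. On the computed path, at 75% of the stretch of the path in which the bonds change the electronic energy at B3LYP-D3(BJ)/def2-SVP in the gas phase is 3.3 kcal/mol below the complex of the two partners, with C6-C3 at 1.57 Å (bond order 0.95), O7-C5 at 2.00 Å (0.63).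

At 75% of that stretch the path is not yet at its end: the energy there lies 31.7 kcal/mol above the minimum at the product end of the path. For the step as a whole the calculation gives a reaction energy of -35.0 kcal/mol in electronic energy between the minima at the two ends of the path at B3LYP-D3(BJ)/def2-SVP in the gas phase. Oxidised sulfur needs a larger basis than def2-SVP. This step's reaction energy is better taken from ωB97M-V/def2-TZVP, which on the same geometries gives -28.9 kcal/mol.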